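Which bonds have to be made and broken in `c1cc([C:4]#[N+:8][S-:2])ccc1C1CC1.[CH:3]#[CH:6]>>c1cc(-[c:4]2[n:8][s:2][cH:6][cH:3]2)ccc1C1CC1`?

Two bonds have to be made, C4-C3 and S2-C6, and none of the bonds as drawn breaks outright. Two others change in order: C4-N8 and C3-C6 are triple bonds in the reactants and ring bonds in the product. As drawn, from left to right, this step is a 1,3-dipolar cycloaddition of a nitrile sulfide to an alkyne.

Take the molecules one at a time. The nitrile sulfide is `c1cc([C:4]#[N+:8][S-:2])ccc1C1CC1`. Its reacting chain runs C4, N8, S2, with a triple bond between C4 and N8 and a single bond from the nitrogen to the sulfur. The formal charges stand on that chain: plus on N8, minus on S2. C4 carries no hydrogen, and its one substituent is a benzene ring, joined through a carbon-carbon single bond. That benzene ring bears a cyclopropyl group para to C4. No bond of the benzene ring or of the cyclopropyl group changes in this step.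

The partner is acetylene, `[CH:3]#[CH:6]`, with nothing on it but hydrogen: C3 and C6 are joined by a triple bond and each bears one hydrogen. C3 is the atom that meets C4, and C6 is the atom that meets S2.

The product `[cH:6]1[cH:3][c:4](-c2ccc(C3CC3)cc2)[n:8][s:2]1` is neutral, and what is new in it is a five-membered isothiazole ring. C4 now bears the aryl group in that ring, S2 is now bonded to C6 as well as to the nitrogen, and C3 and C6 each keep their hydrogen.

Electronic energies in the gas phase, barriers from the separated molecules; both levels on geometries from B3LYP-D3(BJ)/def2-SVP. 12.5 kcal/mol at B3LYP/def2-SVP, 6.7 kcal/mol at B3LYP-D3(BJ)/def2-SVP: this step's barrier moves by -5.8 kcal/mol between the two. In its class, 298 steps computed alike, the same change comes to -8.1 kcal/mol in the median and to between -10.0 kcal/mol and -6.1 kcal/mol in eight of ten: this step lies over the upper end of that span. In eight of ten or more of these steps the class's median, added to the barrier at B3LYP/def2-SVP, gave the barrier at B3LYP-D3(BJ)/def2-SVP to within 2.0 kcal/mol: on a next step of the class computed alike allow for that much. For this step the sum did not come within the allowance: 4.4 kcal/mol, 2.3 kcal/mol from its barrier at B3LYP-D3(BJ)/def2-SVP.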